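Look at the ring of four atoms in which the bonds change at the saddle point. In the starting structure `C=C1[CH-:3][C@@H:5](C(N)=O)[NH2+:2]1` you find N2, carrying a formal positive charge and two hydrogens, bonded to C5, and C5 bonded to C3, a carbon with a formal negative charge. The fourth atom is the carbon that bears the exocyclic methylene group; it is joined to both C3 and N2. C5 also carries the primary amide group.

What has to happen to reach `C=C(/[CH:3]=[CH:5]/C(N)=O)[NH2:2]`? Read the two drawings side by side. N2-C5 breaks, and with that the ring is open. C5-C3 rises to a double bond. The formal charges on N2 and C3 are gone in the product drawing, and N2 is now a plain amino group on the carbon that holds the methylene end. One bond is lost, one bond gains double-bond character, and no atom changes its place in the chain.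

Now to the energies, and you need a convention for them: what follows is electronic energy at B3LYP-D3(BJ)/def2-SVP in the gas phase wherever nothing else is named, with each barrier counted from the minimum at the reactant end of the path. How high is the climb from the ring to the saddle point at the level that found the geometries? The calculation gives a 7.7 kcal/mol barrier in electronic energy above the minimum at the reactant end of the path at B3LYP-D3(BJ)/def2-SVP in the gas phase. And where does the path end? The calculation gives a -61.2 kcal/mol reaction energy in electronic energy between the minima at the two ends of the path at B3LYP-D3(BJ)/def2-SVP in the gas phase.

What happens to these two numbers when you ask another level? Take the other levels one after another. For the climb the calculation gives an 11.4 kcal/mol barrier in electronic energy above the minimum at the reactant end of the path at M06-2X/def2-TZVP//B3LYP-D3(BJ)/def2-SVP in the gas phase. Set against the starting level, going from B3LYP-D3(BJ)/def2-SVP to M06-2X/def2-TZVP//B3LYP-D3(BJ)/def2-SVP, in electronic energy in the gas phase, raises the barrier, counted from the minimum at the reactant end of the path, by 3.7 kcal/mol. For the opened chain the calculation gives a -59.7 kcal/mol reaction energy in electronic energy between the minima at the two ends of the path at M06-2X/def2-TZVP//B3LYP-D3(BJ)/def2-SVP in the gas phase.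

Then the third level. Here the calculation gives a 10.8 kcal/mol barrier in electronic energy above the minimum at the reactant end of the path at ωB97M-V/def2-TZVP//B3LYP-D3(BJ)/def2-SVP in the gas phase, and for the end of the path a -58.6 kcal/mol reaction energy in electronic energy between the minima at the two ends of the path at ωB97M-V/def2-TZVP//B3LYP-D3(BJ)/def2-SVP in the gas phase. How large is the step away from the geometry's own level this time? By the calculation, going from B3LYP-D3(BJ)/def2-SVP to ωB97M-V/def2-TZVP//B3LYP-D3(BJ)/def2-SVP, in electronic energy in the gas phase, raises the barrier, counted from the minimum at the reactant end of the path, by 3.1 kcal/mol.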